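Which bonds are made and which are gone in `CC[C:2](C)=[C:5]=O.O=[C:4]=[CH:3]Br>>CC[C@@:2]1(C)[C:5](=O)[C@@H:3](Br)[C:4]1=O`? C2-C4 forms, and C5-C3 forms. C2-C5 drops to a single bond, and C3-C4 drops to a single bond.

As drawn, from left to right, this step is a [2+2] cycloaddition of two ketenes to a cyclobutane-1,3-dione.

What is the first molecule on the left? It is `CC[C:2](C)=[C:5]=O`, a ketene in which C5 carries the oxygen and C2 carries an ethyl group and a methyl group.

And its partner? It is `O=[C:4]=[CH:3]Br`, the second ketene, in which C4 carries the oxygen and C3 carries a bromine atom and a hydrogen atom.

Which ends of the two ketenes are joined? Each new bond runs from the carbon that bears oxygen in one molecule to the carbon that bears the substituents in the other.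

What stands on the right? It is `CC[C@@:2]1(C)[C:5](=O)[C@@H:3](Br)[C:4]1=O`, a single molecule with a ring of four carbon atoms, in the order C2, C5, C3, C4. The oxygens on C5 and C4 are ketone oxygens in this ring. The drawing gives C2 and C3 each a defined configuration, which fixes the cis/trans arrangement across the ring.

The geometries come from B3LYP-D3(BJ)/def2-SVP and stay the same at both levels; reaction energies are differences between the separate, relaxed molecules of the two sides; all energies are electronic energies in the gas phase.

For this step the calculation gives a reaction energy of -34.5 kcal/mol at B3LYP-D3(BJ)/def2-SVP and of -28.0 kcal/mol at B3LYP-D3(BJ)/def2-TZVP: the reaction energy shifts by +6.5 kcal/mol.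

Over 52 counted steps of this class, the same change of level shifts the reaction energy by +6.9 kcal/mol in the median, by +6.0 kcal/mol to +8.0 kcal/mol in eight of ten; among those counted, this step lies inside that span.

Given a further step of the class, the reaction energy at B3LYP-D3(BJ)/def2-TZVP is estimated as the one at B3LYP-D3(BJ)/def2-SVP plus 6.9 kcal/mol; the margin is 1.1 kcal/mol, as far as that span reaches from the median; that margin is on the change of level alone.

This step by the rule: -34.5 kcal/mol plus 6.9 kcal/mol comes to -27.6 kcal/mol; the value computed at B3LYP-D3(BJ)/def2-TZVP is -28.0 kcal/mol; the difference, 0.4 kcal/mol, is inside the margin. On the same geometries the more reliable ωB97M-V/def2-TZVP gives this step a reaction energy of -34.4 kcal/mol.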